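In `CC[C:2]#[C:5]CC.C[S:9][OH:3]>>CC/[CH:2]=[C:5](\CC)[S@@:9](C)=[O:3]`, the bonds to be made are C2-H3 and C5-S9, and the bond to be broken is O3-H3. The step drawn here, read from left to right, is a syn addition of a sulfenic acid to an alkyne over five centres, giving the vinyl sulfoxide. The left side holds two molecules. One is a symmetric alkyne whose triple bond joins C2 and C5, each of these carbons bearing an ethyl group. The other is methanesulfenic acid, in which S9 carries a methyl group and O3, and O3 carries H3. The right side holds one molecule, the vinyl sulfoxide. C2-C5 is a double bond there, with C2 bearing an ethyl group and the former H3, and C5 bearing an ethyl group and S9. The two ethyl groups are drawn on the same side of that double bond, H3 and S9 on the opposite side. S9 carries the methyl group, C5 and a doubly bonded O3, where the acid has a single sulfur-oxygen bond, and it is drawn as a stereocentre. The geometries come from B3LYP-D3(BJ)/def2-SVP and stay the same at both levels; each reaction energy is taken between the separate, relaxed molecules of the two sides; all energies are electronic energies in the gas phase. The reaction energy of this step is -23.4 kcal/mol at B3LYP-D3(BJ)/def2-SVP, -29.2 kcal/mol at B3LYP-D3(BJ)/def2-TZVP, a shift of -5.8 kcal/mol. In this class, with 289 steps counted, the median shift is -5.9 kcal/mol, with eight of ten between -6.6 kcal/mol and -4.5 kcal/mol; among those counted, this step lies inside that span. Given a further step of the class, the reaction energy at B3LYP-D3(BJ)/def2-TZVP is estimated as the one at B3LYP-D3(BJ)/def2-SVP less 5.9 kcal/mol, give or take 1.4 kcal/mol, that span's farthest reach from its median; what the margin covers is the shift's spread among the counted steps, not the error of either level. This step by the rule: -23.4 kcal/mol less 5.9 kcal/mol comes to -29.3 kcal/mol, against -29.2 kcal/mol at B3LYP-D3(BJ)/def2-TZVP, 0.1 kcal/mol away, inside the margin.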